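`C[C:2]([CH3:8])=[C:3](C)[CH-:4][N+:9]#[C:5]C#N>>C[C:2](=[CH2:8])/[C:3](C)=[CH:4]\[N:9]=[CH:5]\C#N`

`C[C:2]([CH3:8])=[C:3](C)[CH-:4][N+:9]#[C:5]c1ccc(Br)cc1>>C[C:2](=[CH2:8])/[C:3](C)=[CH:4]\[N:9]=[CH:5]\c1ccc(Br)cc1`

Each of the two reactions drawn here, read from left to right, is a [1,6] shift of hydrogen from a methyl group, cis to the dipole on the far carbon of the vinyl group, to the nitrile carbon of a C-vinyl nitrile ylide, giving a 2-azatriene.

The cyano member and the 4-bromophenyl member share the same atoms from C8 through to C5. In both, C2 carries two methyl groups, one of them C8 with its hydrogen H8, and is double-bonded to C3. C3 carries a methyl group of its own and is joined to C4, a carbon with one hydrogen and a formal negative charge. C4 is bonded to N9, which has a formal positive charge and a triple bond to C5.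

Both reactions change the same bonds: H8-C8 breaks and H8-C5 forms. In the same step, C8-C2 rises to a double bond, C3-C4 rises to a double bond, and C2-C3 drops to a single bond. The link from N9 to C5 is triple on the left of the drawing and double on the right.

The one group that differs sits on C5, the atom where the new bond to H8 forms. In the cyano member it is a cyano group, bonded to C5 through its carbon. In the 4-bromophenyl member it is a benzene ring bonded to C5 through one ring carbon, with bromine para to that carbon.

Each product is an uncharged open chain running from a methylene end at C8 to C5, which bears the former H8 and the group of its member.

Every barrier below is an electronic energy at B3LYP-D3(BJ)/def2-SVP; the zero of both barriers is the reactant at its lowest located minimum; one set of geometries, from the gas phase, serves both media; gaps of 1.0 kcal/mol or less are left uncalled. In the gas phase, the cyano member has a barrier of 13.9 kcal/mol and the 4-bromophenyl member one of 11.5 kcal/mol; the 4-bromophenyl member's is the lower by 2.4 kcal/mol. In a conductor-like polarizable continuum model of toluene the barrier is 14.7 kcal/mol for the cyano member and 12.1 kcal/mol for the 4-bromophenyl member, a gap of 2.6 kcal/mol with the 4-bromophenyl member as the lower. With the change of medium the cyano member's barrier moves by +0.8 kcal/mol and the 4-bromophenyl member's by +0.6 kcal/mol; the gap between the two, counted as the 4-bromophenyl member's barrier less the cyano member's, changes from -2.4 kcal/mol to -2.6 kcal/mol, by 0.2 kcal/mol. For the 123 pairs counted in this class, which 113 reactions make up, a barrier's move has a median size of 0.6 kcal/mol, a gap's move one of 0.1 kcal/mol, and eight of ten gaps move by no more than 0.3 kcal/mol; of the 40 pairs with a called gap in the gas phase the order is the same in the conductor-like model of toluene for 35, the other way round for none and too close to call for 5; this pair is among those counted. When a further pair of the class is taken up, take the gap in the gas phase as the estimate of the gap in the conductor-like model of toluene, usually to within 0.3 kcal/mol; the barriers themselves move at least twice as far: 0.6 kcal/mol in the median against 0.1 kcal/mol; none of these numbers says how accurate the continuum model is. This pair's own move of the gap, 0.2 kcal/mol, lies within the 0.3 kcal/mol that covers eight cases of ten; the order of the two holds, with the 4-bromophenyl member the lower in the gas phase as in the conductor-like model of toluene.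

How often such an estimate holds was counted on some computed cases of the class; for further cases it may hold less often.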